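The difluoromethyl member: `C/[N:6]=[N+:2](\C)[N-:3]C(=O)C(F)F.[CH:7]#[CH:1]>>C[N:6]1[N:2](C)[N:3](C(=O)C(F)F)[CH:1]=[CH:7]1`

The cyanomethyl member: `C/[N:6]=[N+:2](\C)[N-:3]C(=O)CC#N.[CH:7]#[CH:1]>>C[N:6]1[N:2](C)[N:3](C(=O)CC#N)[CH:1]=[CH:7]1`

As drawn, from left to right, either reaction is a 1,3-dipolar cycloaddition of an azimine to an alkyne.

One thing changes between the two structures: the group on the carbonyl carbon of the azimine. In the difluoromethyl member it's a carbon with two fluorines and one hydrogen; in the cyanomethyl member it's a methylene carrying a cyano group. The carbonyl carbon is bonded to N3, so it separates the changed group from N3: that group stands on no reacting atom and next to none. Everything else is shared. The azimine has a chain of three nitrogens, N6, N2 and N3. N6 carries a methyl group and is double-bonded to N2; N2 carries the other methyl group and the formal positive charge; N3 carries the formal negative charge and the acyl group. The partner in both members is ethyne, C7 and C1 joined by a triple bond, one hydrogen on each. Two bonds form: N6-C7 and N3-C1. No bond breaks as drawn. N6-N2 drops to a single bond, and C7-C1 goes from triple to double. Each product is a neutral five-membered ring of N6, N2, N3, C1 and C7, with methyl groups on N6 and N2 and the acyl group on N3.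

For either member a barrier is the height above the separated molecules; which barrier is the lower is said only for gaps over 1.0 kcal/mol; electronic energy and the level B3LYP-D3(BJ)/def2-SVP apply to every barrier here; each structure is the one optimised in the gas phase, with the solvent model added by a single-point calculation.

In the gas phase the calculation gives 6.0 kcal/mol for the difluoromethyl member and 6.4 kcal/mol for the cyanomethyl member; at 0.4 kcal/mol apart the two are too close to call.

The difluoromethyl member comes to a barrier of 11.0 kcal/mol in a conductor-like polarizable continuum model of acetonitrile, the cyanomethyl member to one of 9.8 kcal/mol: the two lie 1.2 kcal/mol apart, and the cyanomethyl member has the lower barrier.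

The barriers move by +5.0 kcal/mol for the difluoromethyl member and by +3.4 kcal/mol for the cyanomethyl member between the gas phase and the conductor-like model of acetonitrile; taken as the cyanomethyl member's barrier less the difluoromethyl member's, the gap is +0.4 kcal/mol in the gas phase and -1.2 kcal/mol in the conductor-like model of acetonitrile, a move of 1.6 kcal/mol.

Over 354 counted pairs, made of 297 reactions of this class, the sizes of the moves have these medians: 3.7 kcal/mol for a barrier, 1.1 kcal/mol for a gap; for eight of ten gaps the move is 2.1 kcal/mol or less; the order that is called in the gas phase, in 213 pairs, stands in the conductor-like model of acetonitrile in 173, is turned round in 2 and is too close to call in 38; the class's count takes in this pair too.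

As for a further pair of this class, what the gap is in the gas phase serves as the estimate in the conductor-like model of acetonitrile, and eight of ten stay within 2.1 kcal/mol of that; the barriers themselves move at least twice as far: 3.7 kcal/mol in the median against 1.1 kcal/mol; how true the continuum model is lies outside these numbers.

With 1.6 kcal/mol, the move of this pair's gap lies within the allowance of 2.1 kcal/mol; and an order that cannot be called in the gas phase is called in the conductor-like model of acetonitrile: the lower barrier is the cyanomethyl member's.

How often such an estimate holds was counted on some computed cases of the class; for further cases it may hold less often.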